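Before anything changes there is one molecule, a hydrazine with both nitrogens substituted: `C=C[N:8]([NH:7][C:6](N)=[CH2:1])[CH3:9]`. One nitrogen of the pair carries a vinyl group and a methyl group. The other carries a hydrogen and is attached to a carbon that also holds an amino group and a terminal methylene in a double bond. The products drawn are `C=C[N:8]=[CH2:9]` and `[H]/[N:7]=[C:6](\N)[CH3:1]`, an imine still bearing the vinyl group and an amidine with a new methyl group. To get there C1-H9 forms, H9-C9 breaks and N7-N8 breaks. The reacting atoms form a ring of six at the transition state, and the product end of the path is one complex in which the product molecules lie side by side.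

Reactant end of the path, transition state, product end: in that order, the Wiberg orders (IAO basis, at B3LYP-D3(BJ)/def2-SVP) of the bonds that change: C1-H9 0.00, 0.21, 0.95; H9-C9 0.94, 0.71, 0.00; N7-N8 1.02, 0.40, 0.00; C9-N8 1.00, 1.22, 1.88; C6-N7 1.07, 1.43, 1.79; C1-C6 1.72, 1.36, 1.00.

N7-N8 is the link between the two hydrazine nitrogens, and C1-H9 is the new bond from the terminal methylene carbon to the hydrogen that comes off the methyl group. In the calculation, among the bonds that form or break the one furthest along at the transition state is N7-N8, which breaks, at 62% of its change in bond order; the one least far along is C1-H9, which forms, at 22%.

In e, and in the order given above, the named atoms bear these IAO charges, at B3LYP-D3(BJ)/def2-SVP: H9 0.13, 0.14, 0.14; C9 -0.27, -0.25, -0.09; N8 -0.08, -0.21, -0.25; N7 -0.26, -0.40, -0.53; C6 0.22, 0.23, 0.28; C1 -0.47, -0.34, -0.41.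

N7 is the nitrogen that keeps its hydrogen and ends up as the imine nitrogen of the amidine; N8 is the nitrogen with the vinyl group, next to the methyl carbon C9. The computed charges show that on the way to the transition state N7 and N8 have become more negative by 0.14 e and 0.13 e: the two largest such shifts among the named atoms. C1 is the methylene end of the double bond to C6, the carbon that holds the amino group, and it is drawn as a methyl carbon in the amidine. Here, among the named atoms C1 has become more positive by 0.13 e on the way to the transition state, more than any other. Over the six named atoms of the ring, about half of the shift in charge on the named atoms is done by the transition state. Set against the bonds, N7 and N8 are the two ends of N7-N8, the bond that has come furthest; C1 is an end of C1-H9, the bond that has come least far. For splitting the hydrazine into imine and amidine by this hydrogen transfer from the methyl group, the calculation gives a barrier in electronic energy above the minimum at the reactant end of the path at ωB97M-V/def2-TZVP//B3LYP-D3(BJ)/def2-SVP in the gas phase that comes to 47.4 kcal/mol.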